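Notes to self on this one step, so I can reread the structures cold: `CC/[CH:5]=[N+:7](/C)[CH2-:6].C1COC([C:1]#[CH:8])O1>>CC[C@@H:5]1[N:7](C)[CH2:6][C:1](C2OCCO2)=[CH:8]1`.

The forecaster thought that the unit of C5, N7 and C6 would be a very electron-rich dipole with high-lying orbitals. The step drawn here, read from left to right, is a 1,3-dipolar cycloaddition of an azomethine ylide to an alkyne. Partner A is `[CH2-:6]/[N+:7](C)=[CH:5]\CC`, which bears C5, C6 and N7, and partner B is `[CH:8]#[C:1]C1OCCO1`, which bears C1 and C8.

Reading off the drawing: C5 bears the ethyl group, N7 bears a methyl group and a formal plus, and C6 is a methylene end with a formal minus. C1 bears the dioxolane ring, and C8 is the terminal alkyne carbon with its hydrogen. Two bonds form, C5-C8 and C6-C1, and they close a ring of five atoms: C5, N7, C6, C1, C8. C5-N7 drops to a single bond, and the triple bond C8-C1 ends as the double bond of the new ring.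

The forecaster judged partner B to be only mildly activated, and it reasoned that the dioxolane ring would withdraw electrons weakly. The forecaster concluded that the dipole donating into the alkyne should dominate the orbital match, and it expected a low barrier above the complex of the two partners. The two forming bonds should be unequal in length. The forecaster reasoned that C6 should carry more of the negative charge, so its bond to C1 should be the shorter one. The forecaster thought that C5 would be the less nucleophilic end, and that C5-C8 would be the longer bond. The forecaster concluded that a low barrier and a strongly exothermic closure should place the transition state early.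

Now the calculation, beginning with the frontier orbitals. Partner A has the HOMO of partner A at -4.1 eV at B3LYP-D3(BJ)/def2-SVP and the LUMO of partner A at 0.0 eV at B3LYP-D3(BJ)/def2-SVP. Partner B has the HOMO of partner B at -7.3 eV at B3LYP-D3(BJ)/def2-SVP and the LUMO of partner B at 0.6 eV at B3LYP-D3(BJ)/def2-SVP. The gap from the HOMO of partner A to the LUMO of partner B at B3LYP-D3(BJ)/def2-SVP, 4.7 eV, is smaller than the gap from the HOMO of partner B to the LUMO of partner A at B3LYP-D3(BJ)/def2-SVP, 7.4 eV.

Next, the height of the climb. Energies are given in electronic energy at ωB97M-V/def2-TZVP//B3LYP-D3(BJ)/def2-SVP in the gas phase and a barrier is counted from the complex of the two partners, unless something else is named. For this step the calculation gives a barrier that comes to 2.8 kcal/mol above the complex of the two partners, in electronic energy at ωB97M-V/def2-TZVP//B3LYP-D3(BJ)/def2-SVP in the gas phase. The blind forecast of 12.0 kcal/mol for the barrier in electronic energy above the complex of the two partners at ωB97M-V/def2-TZVP//B3LYP-D3(BJ)/def2-SVP in the gas phase was 9.2 kcal/mol too high. Over the whole path the step comes out with a reaction energy that comes to -84.9 kcal/mol between the minima at the two ends of the path, in electronic energy at ωB97M-V/def2-TZVP//B3LYP-D3(BJ)/def2-SVP in the gas phase.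

On to the geometry of the saddle point. The optimised structure has C5-C8 at 2.56 Å at the transition state. The forecast of 2.40 Å for C5-C8 was 0.16 Å too short. The other new bond in that structure is C6-C1 at 2.55 Å. The forecast of 2.25 Å for C6-C1 was 0.30 Å too short. For scale, the ring closes with C5-C8 at 1.51 Å at the product end of the path and C6-C1 at 1.50 Å.

Bookkeeping for the next part: bond orders are Wiberg bond orders in the IAO basis and charges are IAO charges, at B3LYP-D3(BJ)/def2-SVP. Between the partners, partner A has given up 0.15 e of charge at the transition state, and partner B has taken up 0.15 e of charge at the transition state. For the methylene end the path runs from a charge of -0.41 e on C6 at the reactant end of the path to a charge of -0.33 e on C6 at the transition state. For the end with the ethyl group it runs from a charge of -0.19 e on C5 at the reactant end of the path to a charge of -0.14 e on C5 at the transition state. The terminal alkyne carbon runs from a charge of -0.22 e on C8 at the reactant end of the path to a charge of -0.25 e on C8 at the transition state. The alkyne carbon with the dioxolane ring runs from a charge of -0.07 e on C1 at the reactant end of the path to a charge of -0.11 e on C1 at the transition state.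

Now the bonds themselves. The new ones appear as C5-C8 with a bond order of 0.18 and C6-C1 with a bond order of 0.18. Around the rest of the ring stand C5-N7 with a bond order of 1.34, C6-N7 with a bond order of 1.34 and C8-C1 with a bond order of 2.66. C5-C8 and C6-C1 are about equally far along at the transition state. On average the two forming bonds stand at 15% of their change in bond order at the transition state. As for the look of the transition state, the blind forecast that the transition state would be early holds: this is an early transition state.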